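`C[C:9](/[CH:2]=[CH:1]/C=O)=[N+:7]=[N-:5]`

In the open-chain reactant, C9 carries a methyl group and the diazo unit, with N7 bonded to C9 and N5 at the end of the chain. C9 is joined to C2, C2 is doubly bonded to C1, and C1 bears the carbonyl group of an aldehyde. Formal charges stand on N7, positive, and on N5, negative; the product as drawn has none. The reaction is `C[C:9](/[CH:2]=[CH:1]/C=O)=[N+:7]=[N-:5]>>C[C:9]1=[CH:2][C@H:1](C=O)[N:5]=[N:7]1`. The step drawn here, read from left to right, is a 1,5-electrocyclisation of a vinyldiazo compound to a 3H-pyrazole. The bond C1-N5 forms and closes a ring. C2-C9 rises to a double bond, and C1-C2 and N7-C9 drop to single bonds. The ring of the product has five atoms, three of carbon and two of nitrogen, and its carbon bearing the carbonyl group is a stereocentre as drawn. The saddle point on this path has the s-trans shape: the oxygen of the carbonyl group on C1 is on the side of its bond to C1 away from the double bond C1-C2.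

How high is the climb to this saddle point, and what value does each kind of energy give it? Unless something else is named, barriers are counted from the minimum at the reactant end of the path and given in electronic energy, in the gas phase, at ωB97M-V/def2-TZVP//B3LYP-D3(BJ)/def2-SVP. Bare electronic energy is the starting point: the closure of C1-N5 faces a barrier that comes to 25.4 kcal/mol in electronic energy above the minimum at the reactant end of the path at ωB97M-V/def2-TZVP//B3LYP-D3(BJ)/def2-SVP in the gas phase. Zero-point energy comes next, and with it the step has a barrier that comes to 24.5 kcal/mol in electronic energy with zero-point energy above the minimum at the reactant end of the path at ωB97M-V/def2-TZVP//B3LYP-D3(BJ)/def2-SVP in the gas phase. For enthalpy, the step has a barrier that comes to 23.8 kcal/mol in enthalpy above the minimum at the reactant end of the path at ωB97M-V/def2-TZVP//B3LYP-D3(BJ)/def2-SVP in the gas phase. Going from electronic energy to enthalpy at B3LYP-D3(BJ)/def2-SVP in the gas phase lowers the barrier, counted from the minimum at the reactant end of the path, by 1.6 kcal/mol. Free energy is the next kind, and the harmonic treatment yields a barrier that comes to 26.0 kcal/mol in free energy (harmonic, 1 atm) above the minimum at the reactant end of the path at ωB97M-V/def2-TZVP//B3LYP-D3(BJ)/def2-SVP in the gas phase.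

The treatment of low modes after Grimme places the entropy of each vibration between that of a harmonic oscillator and that of a free rotor, the closer to the rotor the softer the vibration, while zero-point energy and enthalpy stay harmonic. With this treatment, the step has a barrier that comes to 25.5 kcal/mol in free energy (low modes after Grimme, 1 atm) above the minimum at the reactant end of the path at ωB97M-V/def2-TZVP//B3LYP-D3(BJ)/def2-SVP in the gas phase.

The standard state is the remaining choice. Harmonic free energy at the molar state yields a barrier that comes to 26.0 kcal/mol in free energy (harmonic, 1 M) above the minimum at the reactant end of the path at ωB97M-V/def2-TZVP//B3LYP-D3(BJ)/def2-SVP in the gas phase. With low modes after Grimme, the molar state gives a barrier that comes to 25.5 kcal/mol in free energy (low modes after Grimme, 1 M) above the minimum at the reactant end of the path at ωB97M-V/def2-TZVP//B3LYP-D3(BJ)/def2-SVP in the gas phase.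

Where does the step lead? The ring closure has a -8.2 kcal/mol reaction energy in electronic energy between the minima at the two ends of the path at ωB97M-V/def2-TZVP//B3LYP-D3(BJ)/def2-SVP in the gas phase. The step also carries a 1.3 kcal/mol reaction energy in electronic energy between the minima at the two ends of the path at B3LYP-D3(BJ)/def2-SVP in the gas phase.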